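`C#C[CH:8](/[N:9]=[CH:7]\C)[CH3:3]`

Three bonds have to be accounted for before anything else is asked. C8-H8 breaks, C3-C8 breaks, and C3-H8 forms. The starting molecule is `C#C[CH:8](/[N:9]=[CH:7]\C)[CH3:3]`. In it C8 carries four things: the hydrogen H8, the methyl carbon C3, the nitrogen N9 and an ethynyl group. Both H8 and C3 leave that one carbon and end up joined to each other, so the whole step reads `C#C[CH:8](/[N:9]=[CH:7]\C)[CH3:3]>>C#C[C-:8]=[N+:9]=[CH:7]C.[CH4:3]`. One fragment is methane, `[CH4:3]`. The other, `C#C[C-:8]=[N+:9]=[CH:7]C`, is drawn with a negative formal charge on C8 and a positive one on N9, and with double bonds from N9 to both of its carbon neighbours. At the saddle point the reacting atoms C8, H8 and C3 form a ring of three atoms.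

What does it cost to take two substituents off one carbon in the same step? A number answers that only once its convention is fixed: what follows is electronic energy at B3LYP-D3(BJ)/def2-SVP in the gas phase wherever nothing else is named, with each barrier counted from the minimum at the reactant end of the path. On those terms the calculation gives a barrier of 68.4 kcal/mol in electronic energy above the minimum at the reactant end of the path at B3LYP-D3(BJ)/def2-SVP in the gas phase. And where does the path end, energetically? For the two fragments the calculation gives a reaction energy in electronic energy between the minima at the two ends of the path at B3LYP-D3(BJ)/def2-SVP in the gas phase that comes to 32.0 kcal/mol.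

A sceptic now asks how firmly these values are tied to the level that produced them. The saddle point and the minima on both sides stay as they were optimised, and the energy is evaluated again on them. What happens when the dispersion term is left out? The calculation then gives a barrier of 67.6 kcal/mol in electronic energy above the minimum at the reactant end of the path at B3LYP/def2-SVP//B3LYP-D3(BJ)/def2-SVP in the gas phase. Stated as a shift, at B3LYP-D3(BJ)/def2-SVP, in electronic energy, the D3(BJ) dispersion term moves the barrier, counted from the minimum at the reactant end of the path, by 0.8 kcal/mol, which counts as about the same. The end of the path is re-evaluated in the same way, and the calculation gives a reaction energy in electronic energy between the minima at the two ends of the path at B3LYP/def2-SVP//B3LYP-D3(BJ)/def2-SVP in the gas phase that comes to 28.8 kcal/mol.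

How does the climb come out at the remaining level? There the calculation gives a barrier of 80.6 kcal/mol in electronic energy above the minimum at the reactant end of the path at ωB97M-V/def2-TZVP//B3LYP-D3(BJ)/def2-SVP in the gas phase. As a shift, set against B3LYP-D3(BJ)/def2-SVP, ωB97M-V/def2-TZVP//B3LYP-D3(BJ)/def2-SVP raises the barrier, counted from the minimum at the reactant end of the path, by 12.2 kcal/mol, both in electronic energy in the gas phase. What of the products at this same level? For them the calculation gives a reaction energy in electronic energy between the minima at the two ends of the path at ωB97M-V/def2-TZVP//B3LYP-D3(BJ)/def2-SVP in the gas phase that comes to 41.7 kcal/mol.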